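In `[H]/[N:3]=[CH:9]/[C:5](=[O:1])[NH:8]C>>C[NH:8][NH:3][CH:9]=[C:5]=[O:1]`, a methylamino group, N8 with its hydrogen and its methyl group, sits on the carbonyl carbon C5, whose oxygen is O1; next to C5 stands the imine carbon C9, which carries one hydrogen and is double-bonded to N3, and N3 in turn bears one hydrogen. The bonds that change in this step: a nitrogen-nitrogen bond forms, a carbon-nitrogen bond breaks, a carbon-carbon single bond becomes a double bond and a carbon-nitrogen double bond becomes a single bond; the members of its class, steps that start from one molecule, drawn from a public data set and recomputed here, share this pattern. For the class it counts which bonds change and which of them share an atom, nothing else in the molecule; no member has more than 9 non-hydrogen atoms. The reactant `[H]/[N:3]=[CH:9]/[C:5](=[O:1])[NH:8]C` is an open chain, and N3 and N8 are linked through C9 and C5, with no bond between them. The methylamino group passes from carbon to nitrogen: N8-C5 breaks and N8-N3 forms. In the same step, C9-N3 drops to a single bond and C5-C9 rises to a double bond. At the saddle point N8, N3, C9 and C5 form a four-membered ring, and O1 lies outside it. The product `C[NH:8][NH:3][CH:9]=[C:5]=[O:1]` is a ketene with a new nitrogen-nitrogen single bond: N3 now bears N8, C9 and its hydrogen, C9 bears N3 and one hydrogen, and C5, free of nitrogen, has double bonds to C9 and O1. Electronic energies in the gas phase, barriers from the minimum at the reactant end of the path; both levels on geometries from B3LYP-D3(BJ)/def2-SVP. This step's barrier reads 92.2 kcal/mol at B3LYP/def2-SVP and 91.7 kcal/mol at B3LYP-D3(BJ)/def2-SVP, a move by -0.5 kcal/mol. Of its class 67 steps are computed alike: for them that move has a median of -0.4 kcal/mol, and eight of ten lie between -1.0 kcal/mol and 0.0 kcal/mol: this step lies inside that span. In the median the class hardly moves, by -0.4 kcal/mol: what matters is the allowance; take the barrier at B3LYP/def2-SVP of a next step computed alike and add the median of its class; the barrier at B3LYP-D3(BJ)/def2-SVP should lie within 0.6 kcal/mol of that: of the steps counted, eight of ten or more bear that out. For this step the sum of 92.2 kcal/mol and the median is 91.8 kcal/mol; the barrier at B3LYP-D3(BJ)/def2-SVP is 91.7 kcal/mol, 0.1 kcal/mol away, within the allowance; without the median the distance is 0.5 kcal/mol. The 67 steps counted include this step.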